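`CC(C)CC[CH2:9][C:2](=O)[N:4]=[N+:1]=[N-:8]>>CC(C)CC[CH2:9][N:4]=[C:2]=O.[N:1]#[N:8]`

`CN(C)C(=O)C[CH2:9][C:2](=O)[N:4]=[N+:1]=[N-:8]>>CN(C)C(=O)C[CH2:9][N:4]=[C:2]=O.[N:1]#[N:8]`

Each of the two reactions drawn here, read from left to right, is a Curtius rearrangement.

In both reactions the same stretch of atoms does the work: a chain carbon C9 bonded to a carbonyl carbon C2, and C2 bonded to the azide chain N4, N1, N8. Each starting molecule is an acyl azide, with the isobutyl member and the dimethylcarbamoyl member alike carrying this unit at the end of a short carbon chain. In both, one bond forms, C9-N4, and two bonds break, C9-C2 and N4-N1. C2-N4 rises to a double bond, and the carbonyl oxygen stays on C2. N1 and N8 leave as dinitrogen, with a triple bond between them. The other product is an isocyanate, with C9 now on N4. The one changed group sits on the methylene next to C9: an isobutyl group in the isobutyl member, a dimethylcarbamoyl group in the dimethylcarbamoyl member. The carbonyl carbon of that dimethylcarbamoyl group bears an oxygen and a nitrogen with two methyl groups. The isobutyl group is all carbon and hydrogen. No atom of either group gains or loses a bond.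

All barriers here are electronic energies from one level, B3LYP-D3(BJ)/def2-SVP; which barrier is the lower is said only for gaps over 1.0 kcal/mol; one set of geometries, from the gas phase, serves both media; the zero of both barriers is the reactant at its lowest located minimum. For the isobutyl member the barrier in the gas phase is 35.8 kcal/mol, for the dimethylcarbamoyl member it is 38.7 kcal/mol, a gap of 2.9 kcal/mol with the isobutyl member as the lower. In a conductor-like polarizable continuum model of acetonitrile the barrier is 34.4 kcal/mol for the isobutyl member and 38.3 kcal/mol for the dimethylcarbamoyl member; the gap is 3.9 kcal/mol, and the lower barrier is the isobutyl member's. The barriers move by -1.4 kcal/mol for the isobutyl member and by -0.4 kcal/mol for the dimethylcarbamoyl member between the gas phase and the conductor-like model of acetonitrile; taken as the dimethylcarbamoyl member's barrier less the isobutyl member's, the gap is +2.9 kcal/mol in the gas phase and +3.9 kcal/mol in the conductor-like model of acetonitrile, a move of 1.0 kcal/mol. Across 238 counted pairs of 183 reactions in this class, a barrier's move has a median size of 1.4 kcal/mol, a gap's move one of 0.3 kcal/mol, and eight of ten gaps move by no more than 0.7 kcal/mol; of the 100 pairs with a called gap in the gas phase the order is the same in the conductor-like model of acetonitrile for 85, the other way round for none and too close to call for 15; this pair is one of those counted. As for a further pair of this class, take the gap in the gas phase as the estimate of the gap in the conductor-like model of acetonitrile, usually to within 0.7 kcal/mol; the barriers themselves move at least twice as far: 1.4 kcal/mol in the median against 0.3 kcal/mol; none of these numbers says how accurate the continuum model is. For this pair the gap's move is 1.0 kcal/mol: beyond the 0.7 kcal/mol that covers eight cases of ten; the order of the two holds, with the isobutyl member the lower in the gas phase as in the conductor-like model of acetonitrile.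

How often such an estimate holds was counted on some computed cases of the class; for further cases it may hold less often.

With the geometries unchanged, a better level, ωB97M-V/def2-TZVP, gives gas-phase barriers of 27.2 kcal/mol for the isobutyl member and 30.2 kcal/mol for the dimethylcarbamoyl member.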